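`C[Si](C)(C)[C:10](=[O:9])[CH:2]=[C:8]=[O:4].C[C:6](C(F)(F)F)=[O:3]`

How does a ketene carrying a trimethylsilyl group combine with a trifluoromethyl ketone, and what does the path look like along the way?

Start with what the drawing shows. In the ketene, C10 carries the trimethylsilyl group and the carbonyl oxygen O9. C10 is joined to C2, a carbon with one hydrogen, and C2 is joined to the ketene carbon C8, which carries O4. In the ketone, the carbonyl carbon C6 carries a methyl group and a trifluoromethyl group, and its oxygen is O3. Here is the reaction as drawn, with those labels: `C[Si](C)(C)[C:10](=[O:9])[CH:2]=[C:8]=[O:4].C[C:6](C(F)(F)F)=[O:3]>>C[Si](C)(C)[C:10]1=[CH:2][C:8](=[O:4])[O:3][C@@:6](C)(C(F)(F)F)[O:9]1`. The step drawn here, read from left to right, is a [4+2] cycloaddition of an alpha-oxoketene with a carbonyl compound to a 1,3-dioxin-4-one.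

Two bonds form, O9-C6 and C8-O3. C6-O3 drops to a single bond, and so does O9-C10. C2-C8 drops to a single bond as well, while C10-C2 rises to a double bond. The drawn product holds a six-membered ring.

Now take the forecast made from these structures alone. The forecaster reasoned that C8 was the most electrophilic site. It expected the lone pair of O3 to reach C8 first, so C8-O3 should change before O9-C6. The forecaster reasoned that the trifluoromethyl group would make C6 much more electrophilic, so O9 should then close onto C6 with little further resistance. It expected no intermediate between the two bond-forming events, which would give a path of a single stage. The forecaster pictured an attack driven by a lone pair rather than a true cyclic orbital overlap, and it guessed a figure for the barrier from that. It expected a central transition state with the first bond partly made and the second barely begun.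

Let us walk the path with the calculation in hand. What follows is electronic energy at B3LYP-D3(BJ)/def2-SVP in the gas phase wherever nothing else is named, with each barrier counted from the complex of the two partners. The charges are IAO charges and the bond orders are of Wiberg's kind, in the IAO basis.

Where does the transition state lie? The transition state comes at 41% of the stretch of the path in which the bonds change. On its place along the path: the blind forecast that the transition state would be central does not hold: judged by how far the bond changes have come, the transition state is early. Keep your eye on O9, C6, C8 and O3: at 41% of the stretch of the path in which the bonds change the electronic energy at B3LYP-D3(BJ)/def2-SVP in the gas phase is 3.4 kcal/mol above the complex of the two partners, with O9-C6 at 2.06 Å (bond order 0.24), C8-O3 at 2.13 Å (0.18).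

The climb to this saddle point comes out as a 3.4 kcal/mol barrier in electronic energy above the complex of the two partners at B3LYP-D3(BJ)/def2-SVP in the gas phase. Beside it stands a 6.6 kcal/mol barrier in electronic energy above the complex of the two partners at ωB97M-V/def2-TZVP//B3LYP-D3(BJ)/def2-SVP in the gas phase. The blind forecast of 13.0 kcal/mol for the barrier in electronic energy above the complex of the two partners at B3LYP-D3(BJ)/def2-SVP in the gas phase came out 9.6 kcal/mol too high.

Do the two new bonds change together or one after the other? The blind forecast that C8-O3 would change before O9-C6 along the path does not hold: along the path O9-C6 and C8-O3 change together. O9-C6 reaches half of its change at 64% of the stretch of the path in which the bonds change, and C8-O3 reaches half of its change at 68% of that stretch.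

And the shape of the path? The blind forecast that the path would run in one stage holds: the path has a single stage.

Look again at O9-C6 and C8-O3: at 99% of the stretch of the path in which the bonds change the electronic energy at B3LYP-D3(BJ)/def2-SVP in the gas phase is 21.7 kcal/mol below the complex of the two partners, with O9-C6 at 1.46 Å (bond order 0.88), C8-O3 at 1.43 Å (0.90).

Note that the point at 99% of that stretch is not the path's end: its energy stands 5.5 kcal/mol above the minimum at the product end of the path. The whole step comes with a reaction energy of -27.2 kcal/mol in electronic energy between the minima at the two ends of the path at B3LYP-D3(BJ)/def2-SVP in the gas phase.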